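Let us put the reactant on the board, `C[C@@:6]1(C(=O)C(F)(F)F)[CH2:5][C:3](=O)[O:4]1`, and simply read it. It is a four-membered ring. Going round it we meet C6, C5, C3 and O4. C6 carries a methyl group and a trifluoroacetyl group. C5 is a methylene end lying between C6 and C3. C3 carries a carbonyl oxygen, and O4 links C3 back to C6.

Now the bond changes. C5-C6 breaks and O4-C3 breaks, so the ring comes apart into two molecules. C5-C3 rises to a double bond, which gives the ketene `C=C=O`. C6-O4 rises to a double bond, which leaves the diketone `CC(=O)C(=O)C(F)(F)F`.

What would we expect from these drawings alone? The forecaster pictured one transition state linking reactant and products, in a single stage. The forecaster expected C5-C6 to lengthen ahead of O4-C3. It reasoned that C5 would then carry enolate character spread over C3 and its exocyclic oxygen, and that C6 would carry oxocarbenium character supported by O4. The forecaster argued that the reverse sequence would leave an acylium fragment at C3 and an alkoxide at O4, a less comfortable pair. The trifluoroacetyl group on C6 should oppose positive charge there and slow the step. The forecaster still expected the enolate stabilisation at C5 to win. The forecaster judged that the step would be uphill overall and that the transition state would be central. The forecaster reasoned that the methyl group on C6 would help the barrier only modestly, while the trifluoroacetyl group should hurt it.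

We leave all that on the left of the board and walk the path from the reactant end. Let us agree on our terms: the level is B3LYP-D3(BJ)/def2-SVP in the gas phase and the energies are given in electronic energy, unless something else is named; a barrier is counted from the minimum at the reactant end of the path. For the bonds, the bond orders are of Wiberg's kind, in the IAO basis and the charges are IAO charges.

Our eyes go to the two ring bonds that must break: 25% into the stretch of the path in which the bonds change, the electronic energy at B3LYP-D3(BJ)/def2-SVP in the gas phase stands at 31.9 kcal/mol above the minimum at the reactant end of the path; C5-C6 is 1.91 Å long (bond order 0.77), O4-C3 is 1.46 Å long (0.87).

Next we look for the top of the climb. The transition state lies at 62% of the stretch of the path in which the bonds change. The blind forecast that the transition state would be central does not hold: judged by how far the bond changes have come, the transition state is late.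

And how high is that top? The climb comes out as a barrier of 52.2 kcal/mol in electronic energy above the minimum at the reactant end of the path at B3LYP-D3(BJ)/def2-SVP in the gas phase. Beside it we write a barrier of 57.8 kcal/mol in electronic energy above the minimum at the reactant end of the path at ωB97M-V/def2-TZVP//B3LYP-D3(BJ)/def2-SVP in the gas phase. For the height, the blind forecast of 40.0 kcal/mol for the barrier in electronic energy above the minimum at the reactant end of the path at B3LYP-D3(BJ)/def2-SVP in the gas phase lies 12.2 kcal/mol under the calculated value.

Do the two ring bonds go together, or one after the other? We mark where each of them stands at its midpoint. C5-C6 is half changed at 51% of the stretch of the path in which the bonds change, and O4-C3 is half changed at 56% of that stretch. On the sequence: the blind forecast that C5-C6 would change before O4-C3 along the path stays open: the calculation does not settle it.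

Toward the product end, we read the same two ring bonds once more: 98% into the stretch of the path in which the bonds change, the electronic energy at B3LYP-D3(BJ)/def2-SVP in the gas phase stands at 38.6 kcal/mol above the minimum at the reactant end of the path; C5-C6 is 2.58 Å long (bond order 0.06), O4-C3 is 2.25 Å long (0.07).

And the form of the path as a whole: the blind forecast that the path would run in one stage holds: the path runs in one stage.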